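`N#Cc1ccc(-c2cccc([C:4]3=[CH:3][C:10](=[O:2])[C:6](=[O:1])[O:9]3)c2)cc1`

Groups at the reacting atoms, straight off the drawing: C4 carries an aryl group and the ring oxygen O9, and it is doubly bonded to C3. That aryl group is a benzene ring with, meta to C4, another benzene ring, and this outer ring has a cyano group para to the link between the two rings. C3 carries one hydrogen. C10 carries the ketone oxygen O2 and is bonded to C6, which carries the carbonyl oxygen O1 and the ring oxygen O9. So C6 is the ester carbon of the ring and C10 is the ketone carbon bonded to it.

The step as drawn: `N#Cc1ccc(-c2cccc([C:4]3=[CH:3][C:10](=[O:2])[C:6](=[O:1])[O:9]3)c2)cc1>>N#Cc1ccc(-c2cccc([C:4]([CH:3]=[C:10]=[O:2])=[O:9])c2)cc1.[C-:6]#[O+:1]`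

As drawn, from left to right, this step is a loss of carbon monoxide from a furan-2,3-dione to an alpha-oxoketene.

The ring of the reactant has five members: four carbons and one oxygen. Two ring bonds break, O9-C6 and C6-C10. Both belong to C6, so that carbon leaves the ring and takes O1 with it as carbon monoxide. C6-O1 is a double bond in the reactant and a triple bond in the small product, with a formal minus charge on C6 and a formal plus charge on O1. The ring opens to a chain in the other product. O9-C4 rises to a double bond, which makes O9 a carbonyl oxygen on C4. C3-C4 drops to a single bond, and C10-C3 rises to a double bond. C10 now bears two double bonds, one to C3 and one to O2, and this is the ketene end of the chain. The aryl group stays on C4 and the hydrogen stays on C3.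

The geometries come from B3LYP-D3(BJ)/def2-SVP; the barriers, electronic energies in the gas phase, count from the reactant at its lowest located minimum.

The barrier of this step: 28.9 kcal/mol at M06-2X/def2-TZVP; 27.7 kcal/mol at ωB97M-V/def2-TZVP; the move, -1.2 kcal/mol.

Among the 219 steps of its class computed alike the median move is -1.0 kcal/mol; between -1.5 kcal/mol and -0.4 kcal/mol lie eight of ten: this step lies inside that span.

The barrier at M06-2X/def2-TZVP with the class's median added came within 0.6 kcal/mol of the barrier at ωB97M-V/def2-TZVP in eight of ten or more of these steps: allow for as much on a next step of the class.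

Held against this step: the sum, 27.9 kcal/mol, lies 0.2 kcal/mol from the barrier at ωB97M-V/def2-TZVP, 27.7 kcal/mol: inside the allowance.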